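The bonds at stake in `C[C:3](C)=[N+:1](C(F)F)[B-:4](F)(F)[CH2:2][CH:5]=[CH2:8]>>C[C:3](C)([CH2:8][CH:5]=[CH2:2])[N:1](C(F)F)[B:4](F)F` are C8-C3 and C2-B4. C8-C3 forms at the imine carbon C3, and C2-B4 breaks, so the allyl group leaves boron. C8-C5 drops to a single bond and C5-C2 rises to a double bond, which means the allyl group ends up attached through its other end. N1-C3 drops to a single bond. The step drawn here, read from left to right, is a transfer of the allyl group from boron to the imine carbon within the adduct of an allylborane with an imine, over a ring of six, giving an aminoborane.

The reacting atoms C3, N1, B4, C2, C5 and C8 form a ring of six at the transition state, in a chair. How high does that saddle point stand? Which of the quantities called the barrier is meant, and where does the count begin?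

Some convention is needed before any answer. Here, the level is ωB97M-V/def2-TZVP//B3LYP-D3(BJ)/def2-SVP in the gas phase, the energies are given in electronic energy and a barrier is counted from the reactant at its lowest located minimum, unless something else is named. On that footing, the saddle point stands at a barrier of 9.2 kcal/mol at ωB97M-V/def2-TZVP//B3LYP-D3(BJ)/def2-SVP in the gas phase, in electronic energy, above the reactant at its lowest located minimum.

What does vibration add? Zero-point energy is the vibrational energy that a molecule retains even in its lowest vibrational state. With that term included, the calculation places a barrier of 10.2 kcal/mol at ωB97M-V/def2-TZVP//B3LYP-D3(BJ)/def2-SVP in the gas phase, in electronic energy with zero-point energy, above the reactant at its lowest located minimum. The barrier, counted from the reactant at its lowest located minimum, moves by 1.0 kcal/mol when electronic energy with zero-point energy takes the place of electronic energy at B3LYP-D3(BJ)/def2-SVP in the gas phase: the two values count as about the same.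

And enthalpy? The next entry is a barrier of 8.9 kcal/mol at ωB97M-V/def2-TZVP//B3LYP-D3(BJ)/def2-SVP in the gas phase, in enthalpy, above the reactant at its lowest located minimum. The barrier, counted from the reactant at its lowest located minimum, moves by 0.3 kcal/mol when enthalpy takes the place of electronic energy at B3LYP-D3(BJ)/def2-SVP in the gas phase: the two values count as about the same.

What about free energy? The harmonic treatment brings a barrier of 12.6 kcal/mol at ωB97M-V/def2-TZVP//B3LYP-D3(BJ)/def2-SVP in the gas phase, in free energy (harmonic, 1 atm), above the reactant at its lowest located minimum. The barrier, counted from the reactant at its lowest located minimum, rises by 3.4 kcal/mol when free energy (harmonic, 1 atm) takes the place of electronic energy at B3LYP-D3(BJ)/def2-SVP in the gas phase.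

How do the low modes enter? Handling them by Grimme's scheme brings a barrier of 11.9 kcal/mol at ωB97M-V/def2-TZVP//B3LYP-D3(BJ)/def2-SVP in the gas phase, in free energy (low modes after Grimme, 1 atm), above the reactant at its lowest located minimum.

Does the standard state matter? For the harmonic treatment, the calculation has a barrier of 12.6 kcal/mol at ωB97M-V/def2-TZVP//B3LYP-D3(BJ)/def2-SVP in the gas phase, in free energy (harmonic, 1 M), above the reactant at its lowest located minimum. For the Grimme treatment, it has a barrier of 11.9 kcal/mol at ωB97M-V/def2-TZVP//B3LYP-D3(BJ)/def2-SVP in the gas phase, in free energy (low modes after Grimme, 1 M), above the reactant at its lowest located minimum.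

Where does the count begin? All of these values start from the reactant at its lowest located minimum. The minimum at the reactant end of the path is a starting point of its own, and from there the saddle point has a barrier of 9.2 kcal/mol at ωB97M-V/def2-TZVP//B3LYP-D3(BJ)/def2-SVP in the gas phase, in electronic energy, above the minimum at the reactant end of the path.

Where does the step lead? It leads to the aminoborane `C=CCC(C)(C)N(B(F)F)C(F)F`. The step has a -20.3 kcal/mol reaction energy at B3LYP-D3(BJ)/def2-SVP in the gas phase, in electronic energy, between the minima at the two ends of the path. It also has a -22.2 kcal/mol reaction energy at ωB97M-V/def2-TZVP//B3LYP-D3(BJ)/def2-SVP in the gas phase, in electronic energy, between the minima at the two ends of the path.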